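`C[C:3]1=[CH:1][CH2:6][S:2](=O)(=O)[CH2:5][CH:4]=[C:7]1c1ccccc1Cl>>C/[C:3]([CH:1]=[CH2:6])=[C:7](\c1ccccc1Cl)[CH:4]=[CH2:5].O=[S:2]=O`

`C[C:3]1=[CH:1][CH2:6][S:2](=O)(=O)[CH2:5][CH:4]=[C:7]1C#N>>C/[C:3]([CH:1]=[CH2:6])=[C:7](\C#N)[CH:4]=[CH2:5].O=[S:2]=O`

Taken from left to right as drawn, each of the two reactions is a cheletropic loss of sulfur dioxide from a 2,7-dihydrothiepine 1,1-dioxide to a hexa-1,3,5-triene whose middle double bond is cis along the chain.

Both members begin from one molecule, a ring of seven atoms with a single sulfur in it, and both end in two molecules: sulfur dioxide and an open chain of six carbons. On the left-hand side, S2 carries its two oxygens and is bonded to C5 and C6. From C6 the ring runs through C1, C3, C7 and C4 to C5, and C3 bears a methyl group. On the right-hand side, S2 stands apart with its two oxygens as sulfur dioxide. Two bonds break: C6-S2 is lost, and C5-S2 is lost. C6-C1 rises to a double bond, C4-C5 rises to a double bond, and C3-C7 rises to a double bond. C1-C3 drops to a single bond, and C7-C4 drops to a single bond.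

The one group that is changed stands on C7: the 2-chlorophenyl member has a 2-chlorophenyl group there, and the cyano member has a cyano group. In the 2-chlorophenyl group, the chlorine stands on the ring carbon next to the one bonded to C7. On each side of both reactions the group stands on C7, an atom whose bonds change. Sulfur is further off: C4 stands between C7 and C5, and C3 and C1 stand between C7 and C6.

Lower means more negative or less positive, and a lower member is named only where the two differ by more than 1.0 kcal/mol; either member's reaction energy is a difference between the separate, relaxed molecules of the two sides: right-hand side less left-hand side; reactants and products keep the structures optimised at B3LYP-D3(BJ)/def2-SVP, where their harmonic frequencies are computed as well; neither the level nor the medium changes: each number is a reaction energy at B3LYP-D3(BJ)/def2-SVP in the gas phase; the conditions behind a free energy are an ideal gas at 1 atm for each molecule, and 298.15 K; two product molecules have more free motion than the one reactant had, and only the free energy counts that gain of entropy.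

In electronic energy the 2-chlorophenyl member shows a reaction energy of 15.8 kcal/mol, the cyano member one of 10.4 kcal/mol: the cyano member is lower in reaction energy by 5.4 kcal/mol.

For the reaction energy in free energy the calculation returns -2.2 kcal/mol for the 2-chlorophenyl member and -7.1 kcal/mol for the cyano member, so that the cyano member lies 4.9 kcal/mol lower.

The difference, the cyano member's reaction energy less the 2-chlorophenyl member's, is itself a reaction energy: that of a formal exchange, the cyano member's reaction run forwards and the 2-chlorophenyl member's run backwards.

Between electronic energy and free energy the shifts in reaction energy are -18.0 kcal/mol for the 2-chlorophenyl member, -17.5 kcal/mol for the cyano member; the difference between the two changes by 0.5 kcal/mol, from -5.4 kcal/mol to -4.9 kcal/mol.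

The count for this class covers 128 pairs built from 92 reactions: this change of the kind of energy shifts a reaction energy by 17.9 kcal/mol and the difference within a pair by 0.3 kcal/mol, median sizes; in eight pairs out of ten the difference changes by at most 0.7 kcal/mol; for the 82 pairs that can be ranked in electronic energy, the ranking in free energy is the same in 75, reversed in none and too close to call in 7; this pair was itself counted for the class.

For one more pair from the class, no correction is applied: the difference in electronic energy is taken over in free energy, and eight times out of ten that misses by 0.7 kcal/mol or less; the ranking is kept in 75 of 82 ranked pairs; for a single reaction energy the median shift is 17.9 kcal/mol: at least twice a difference's 0.3 kcal/mol; the 0.7 kcal/mol reflects how the differences scatter, not how accurate the harmonic treatment is.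

In this pair the difference changes by 0.5 kcal/mol, within the rule's 0.7 kcal/mol; and the cyano member keeps the lower reaction energy from electronic energy to free energy.

How often such an estimate holds was counted on some computed cases of the class; for further cases it may hold less often.

The electronic reaction energies are better taken from ωB97M-V/def2-TZVP, which on the same geometries gives +23.3 kcal/mol for the 2-chlorophenyl member and +18.4 kcal/mol for the cyano member. In free energy that makes +5.3 kcal/mol for the 2-chlorophenyl member, which is uphill, not downhill.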